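`[H]/[N:7]=[C:5](/C)C[C:1](=O)[C:3](=O)O`

Start with what hangs on each reacting atom. C5 carries a methyl group and a double bond to N7, and a methylene group ties it to C1. N7 bears one hydrogen and nothing else besides C5. C1 is a ketone carbon, and its other neighbour is C3, the carbon of a carboxylic acid group. The step as drawn is `[H]/[N:7]=[C:5](/C)C[C:1](=O)[C:3](=O)O>>C[C:5]1([NH:7][C:3](=O)O)C[C:1]1=O`. Two bonds form, C1-C5 and C3-N7, while C3-C1 breaks and C5-N7 drops to a single bond. The drawn product has a three-membered ring made of C5, the methylene carbon and C1, with the ketone still on C1 and the acid group now on N7.

The forecaster reasoned that N7 should swing toward C3 and add to its carbonyl group. It expected C3-C1 to be the weak link once that contact existed. It pictured the electron pair of C3-C1 moving onto C1 and attacking C5. So C3-N7 should change before C3-C1, and the path should run in two stages. The forecaster judged the step strongly uphill on the way to the ring of the product. It reasoned that the transition state should look like the product and be late. It expected the barrier to carry the cost of the shift at C3, the lost conjugation at C1 and the ring closure.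

Now to the calculation. Unless something else is named, an energy here is an electronic energy at B3LYP-D3(BJ)/def2-SVP in the gas phase, and a barrier is counted from the minimum at the reactant end of the path. By bond order is meant the Wiberg bond order in the IAO basis.

Where does the transition state lie? The transition state comes at 45% of the stretch of the path in which the bonds change. The blind forecast that the transition state would be late does not hold: judged by how far the bond changes have come at the transition state, 43% on average (under 40% early, over 60% late), the transition state is central; the per cent of the stretch says where it lies on the way, which is another measure.

How high is the climb? The calculation gives a barrier of 92.9 kcal/mol in electronic energy above the minimum at the reactant end of the path at ωB97M-V/def2-TZVP//B3LYP-D3(BJ)/def2-SVP in the gas phase. Beside it stands a barrier of 94.6 kcal/mol in electronic energy above the minimum at the reactant end of the path at B3LYP-D3(BJ)/def2-SVP in the gas phase. The blind forecast of 48.0 kcal/mol for the barrier in electronic energy above the minimum at the reactant end of the path at B3LYP-D3(BJ)/def2-SVP in the gas phase lies 46.6 kcal/mol under the calculated value.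

Do C3-N7 and C3-C1 change together or one after the other? The blind forecast that C3-N7 would change before C3-C1 along the path stays open: the calculation does not settle it. At C3, C3-N7 is half changed at 43% of the stretch of the path in which the bonds change, and C3-C1 is half changed at 44% of that stretch. C1-C5 is half changed at 55% of that stretch. At the transition state, C3-C1 and C3-N7 are about equally far along. On the shape of the path, the blind forecast that the path would run in two stages does not hold: the path runs in one stage.

Now to C3 and its two partners, with C1-C5 beside them. At 51% of the stretch of the path in which the bonds change the electronic energy at B3LYP-D3(BJ)/def2-SVP in the gas phase is 91.3 kcal/mol above the minimum at the reactant end of the path, with C1-C5 at 1.91 Å (bond order 0.38), C3-N7 at 1.60 Å (0.73), C3-C1 at 2.05 Å (0.29). Then look again at C1-C5 and at C3-C1. At 99% of that stretch the energy is 37.0 kcal/mol, with C1-C5 at 1.54 Å (bond order 0.89), C3-N7 at 1.41 Å (1.02), C3-C1 at 2.53 Å (0.01). At 99% of that stretch the path is not yet at its end: the energy there lies 24.7 kcal/mol above the minimum at the product end of the path. The step as a whole carries a 12.3 kcal/mol reaction energy in electronic energy between the minima at the two ends of the path at B3LYP-D3(BJ)/def2-SVP in the gas phase.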